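In `C[C:9]1=[C:2](Cc2ccccc2)[C:8](=O)[C:4](=[O:6])[N:1]1C` a five-membered ring is made up of N1, C9, C2, C8 and C4. A methyl group sits on N1 and another on C9, a benzyl group sits on C2, and C8 and C4 are both carbonyl carbons, with O6 on C4. C4 is thus an amide carbon, bonded to N1 on one side and to the ketone carbon C8 on the other, and the two carbonyl groups stand side by side in the ring. C9 and C2 share the one carbon-carbon double bond of the ring, and N1 is attached to C9. The step as drawn is `C[C:9]1=[C:2](Cc2ccccc2)[C:8](=O)[C:4](=[O:6])[N:1]1C>>C/[C:9]([C:2](Cc1ccccc1)=[C:8]=O)=[N:1]\C.[C-:4]#[O+:6]`. Setting the two sides against each other gives the bookkeeping. C4 departs with O6 as carbon monoxide, `[C-:4]#[O+:6]`, and both of its ring bonds have to go: N1-C4 breaks and C4-C8 breaks. No new bond forms between atoms that were apart, and the other four changes are changes of order along existing connections. N1, parted from C4, makes up its valence with C9: N1-C9 rises to a double bond. C9 still carries its methyl group, so C2-C9 drops to a single bond. C8, parted from C4, makes up its valence with C2: C8-C2 rises to a double bond. C8 keeps its oxygen and now bears two double bonds, the ketene unit of `C/[N:1]=[C:9](\C)[C:2](=[C:8]=O)Cc1ccccc1`, and N1 and C9 form the imine unit of the same open chain. The bonds of the benzyl group and of the two methyl groups stay as they were. How high does the saddle point of this fragmentation lie? No structure was relaxed in a solvent: each number there rests on single points at the gas-phase geometries and is set against the gas phase; energies are electronic, at B3LYP-D3(BJ)/def2-SVP, the barrier counted from the minimum at the reactant end of the path; 0.5 kcal/mol or less counts as about the same. For this departure of carbon monoxide the calculation finds a barrier of 50.7 kcal/mol in the gas phase. The conductor-like model raises the barrier by 5.2 kcal/mol in acetonitrile and raises it by 2.8 kcal/mol in toluene. SMD raises the barrier by 6.7 kcal/mol in acetonitrile and raises it by 4.4 kcal/mol in toluene. For toluene SMD leaves the barrier 1.6 kcal/mol above the conductor-like model's, the larger of the two gaps between the models. The charges are IAO charges. The labelled atoms are the ring nitrogen N1, the ring carbons C9, C2, C8 and C4, and the oxygen O6; at them N1-C4 breaks, C4-C8 breaks, N1-C9 rises to a double bond, C8-C2 rises to a double bond, C2-C9 drops to a single bond and C4-O6 rises to a triple bond. At the transition state the labelled atoms bear about as much charge, signs aside, as at the reactant end of the path. Take 100 steps computed alike whose labelled atoms bear about as much charge, signs aside, at the transition state: acetonitrile in the conductor-like model lowers the barrier in 46 of them, leaves it about the same in 36 and raises it in 18; this step is among the 18 with the higher barrier; in SMD acetonitrile raises this step's barrier.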